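The bonds to be made and broken stand in `C1N[C@@H:7]([CH:4]=[O:5])[C@H:3]1[OH:8]>>C(N[CH:7]=[CH:4][OH:5])[CH:3]=[O:8]`: O5-H8 forms, while O8-H8 and C3-C7 break. A hydrogen-oxygen bond forms, a carbon-carbon bond breaks, a hydrogen-oxygen bond breaks, a carbon-carbon single bond becomes a double bond, a carbon-oxygen single bond becomes a double bond and a carbon-oxygen double bond becomes a single bond: this step and the other members of its class, steps that start from one molecule, taken from two public data sets and computed anew, share this pattern of bonds. For the class it counts which bonds change and which of them share an atom, nothing else in the molecule; no member has more than 10 non-hydrogen atoms. The reactant is a four-membered ring of one nitrogen and three carbons. The ring nitrogen bears one hydrogen and is bonded to C7 and to a methylene carbon, and that methylene carbon is bonded to C3. C7 bears one hydrogen and a formyl group made up of C4 and O5, with one hydrogen on C4. C3 bears one hydrogen and the hydroxyl group, whose oxygen is O8 and whose hydrogen is H8. C3 and C7 are neighbours in the ring, and the bond between them is the ring bond that breaks. At the saddle point the reacting atoms H8, O8, C3, C7, C4 and O5 form a ring of six atoms. The product is an open chain. O8-C3 rises to a double bond, and C3 is now an aldehyde carbon bearing one hydrogen and the methylene carbon. C7-C4 rises to a double bond, with one hydrogen and the nitrogen on C7. C4-O5 drops to a single bond, and C4 bears one hydrogen and the new hydroxyl group, O5-H8. Measured from the minimum at the reactant end of the path, the two barriers share one level, B3LYP-D3(BJ)/def2-SVP, which also gave geometries and harmonic frequencies; the gas counts as ideal, 1 atm, 298.15 K; in this class one molecule passes through the saddle point. To reach a free energy of activation the electronic barrier is corrected for zero-point energy, for thermal enthalpy and, through minus the temperature times its change, for entropy. In electronic energy the barrier is 19.4 kcal/mol, in free energy 17.3 kcal/mol: this step's correction comes to -2.1 kcal/mol. In the 31 steps counted for this class the median correction is -3.6 kcal/mol, four in five from -4.3 kcal/mol to -1.4 kcal/mol; this step's correction lies inside that range. An estimate for a further step of the class: its electronic barrier with 3.6 kcal/mol taken off, give or take 2.2 kcal/mol; at least four counted steps in five bear that out. 19.4 kcal/mol less 3.6 kcal/mol leaves 15.8 kcal/mol; computed: 17.3 kcal/mol; the gap, 1.5 kcal/mol, lies inside the margin.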